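Start with the groups on the reacting atoms, and read them off the drawing yourself: `FC(F)(F)c1ccc(/[CH:2]=[CH:7]\[CH2:5][N:9]=[N+:6]=[N-:4])cc1>>FC(F)(F)c1ccc([C@@H:2]([N:4]=[N+:6]=[N-:9])[CH:7]=[CH2:5])cc1`. As drawn, from left to right, this step is a [3,3]-sigmatropic shift of an allylic azide (Winstein rearrangement).

What sits at C2? You find a hydrogen, the double bond to C7, and a benzene ring that bears the trifluoromethyl group at the para position. What sits at C7? One hydrogen, with C5 on its other side. C5 is a methylene carbon, and it carries the azide through N9. Along that chain you reach N6, the central nitrogen with its formal positive charge, and then N4, the terminal nitrogen with its formal negative charge.

Now turn to the product. Which bond forms? N4-C2, between the terminal nitrogen of the reactant and the carbon that bears the benzene ring. Which bond breaks? N9-C5, and in the product you find N9 at the free end of the azide, now with the formal negative charge. What happens to the carbon chain? C5-C7 rises to a double bond, and C7-C2 drops to a single bond. C5 ends as a terminal methylene carbon. C2 now carries four different groups: the hydrogen, the benzene ring, N4 of the azide and C7. The product is drawn with one defined configuration at C2.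

The zero of every barrier is the reactant at its lowest located minimum; the barriers told here are electronic energies, all at B3LYP-D3(BJ)/def2-SVP; nothing was optimised in a solvent model: the gas-phase geometries are kept, and the energy in such a model is computed on them as they are. The barrier of this step is 26.7 kcal/mol in the gas phase, 25.3 kcal/mol in a conductor-like polarizable continuum model of acetonitrile; the shift with the change of medium is -1.4 kcal/mol. Taking the 140 counted steps of the class together, the same change of medium shifts the barrier by -1.7 kcal/mol in the median, and by -2.6 kcal/mol to -0.7 kcal/mol in eight of ten; this step belongs to those counted and lies within that span. Turning to a further step of this class, the barrier in the gas phase less 1.7 kcal/mol serves as the estimate of the one in the conductor-like model of acetonitrile; the margin on that is 1.0 kcal/mol, the span's greatest distance from the median; the margin tells how well the one medium's barrier can stand in for the other's, nothing on the continuum model's accuracy; at 1.0 kcal/mol the margin is over half of the median's 1.7 kcal/mol: the rule says which way the barrier shifts rather than how far. Taking this step as the case, 26.7 kcal/mol less 1.7 kcal/mol is 25.0 kcal/mol, beside 25.3 kcal/mol computed in the conductor-like model of acetonitrile; the two lie 0.3 kcal/mol apart, inside the margin; with nothing taken off the gap would be 1.4 kcal/mol.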